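At the reactant end of the path lies one anion, `CC(C)C[C:8]1([C:2](=[O:3])[N-:6][Br:4])CC1`. C8 is a carbon of a three-membered ring, and it carries two substituents outside that ring: the isobutyl side chain and the carbonyl carbon C2. C2 holds O3 by a double bond and N6 by a single bond. N6 bears the negative charge and the bromine Br4, and it reaches C8 through C2 alone.

Now the other side of the arrow. The step as drawn is `CC(C)C[C:8]1([C:2](=[O:3])[N-:6][Br:4])CC1>>CC(C)C[C:8]1([N:6]=[C:2]=[O:3])CC1.[Br-:4]`. As drawn, from left to right, this step is a Hofmann rearrangement of an N-haloamide anion to an isocyanate and a halide ion.

Compare the two sides atom by atom. The ring carbon C8 has lost C2 and now sits on N6, so C8-N6 forms and C8-C2 breaks. Br4 stands alone as bromide, so N6-Br4 breaks as well. One bond forms and two break, and C2-N6 rises to a double bond, which gives the isocyanate group of `CC(C)CC1(N=C=O)CC1`. The ring and the side chain stay as drawn on both sides. What is open is how these changes are spread along the path, where the top of the barrier falls, and how high it is.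

For the energies, unless something else is named, barriers are counted from the minimum at the reactant end of the path and given in electronic energy, in a conductor-like polarizable continuum model of water, at B3LYP-D3(BJ)/ma-def2-SVP (with p functions on hydrogen); the geometries were optimised in that medium too. For the bonds, bond orders are Wiberg bond orders in the IAO basis and charges are IAO charges.

Look at C8, N6 and Br4: the point at 1% of the stretch of the path in which the bonds change has an electronic energy at B3LYP-D3(BJ)/ma-def2-SVP (with p functions on hydrogen) in a conductor-like polarizable continuum model of water of 4.9 kcal/mol above the minimum at the reactant end of the path, with 2.34 Å for C8-N6 (bond order 0.04), 1.57 Å for C8-C2 (0.87), 2.13 Å for N6-Br4 (0.83).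

Where does the transition state lie? The transition state lies at 36% of the stretch of the path in which the bonds change. As for how it stands between the two ends, judged by how far the bond changes have come at the transition state, 42% on average (under 40% early, over 60% late), the transition state is central; the per cent of the stretch says where it lies on the way, which is another measure.

What do C8-N6, C8-C2 and N6-Br4 look like there? The point at 36% of the stretch of the path in which the bonds change has an electronic energy at B3LYP-D3(BJ)/ma-def2-SVP (with p functions on hydrogen) in a conductor-like polarizable continuum model of water of 13.9 kcal/mol above the minimum at the reactant end of the path, with 2.03 Å for C8-N6 (bond order 0.29), 1.65 Å for C8-C2 (0.62), 2.57 Å for N6-Br4 (0.31).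

How does N6-Br4 compare with the other two bonds at the transition state? N6-Br4 is further along than C8-C2 at the transition state, and at the transition state, C8-N6 is less advanced than N6-Br4.

How high is the climb to that point? The path has a barrier of 13.9 kcal/mol in electronic energy above the minimum at the reactant end of the path at B3LYP-D3(BJ)/ma-def2-SVP (with p functions on hydrogen) in a conductor-like polarizable continuum model of water. Beside it stands a barrier of 17.7 kcal/mol in electronic energy above the minimum at the reactant end of the path at ωB97M-V/def2-TZVP//B3LYP-D3(BJ)/ma-def2-SVP (with p functions on hydrogen) in a conductor-like polarizable continuum model of water.

Now read C8-N6, C8-C2 and N6-Br4 once more: the point at 98% of the stretch of the path in which the bonds change has an electronic energy at B3LYP-D3(BJ)/ma-def2-SVP (with p functions on hydrogen) in a conductor-like polarizable continuum model of water of 27.5 kcal/mol below the minimum at the reactant end of the path, with 1.49 Å for C8-N6 (bond order 0.88), 2.16 Å for C8-C2 (0.05), 3.17 Å for N6-Br4 (0.01).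

At 98% of that stretch the path is not yet at its end: the energy there lies 16.8 kcal/mol above the minimum at the product end of the path. The step has a reaction energy that comes to -44.3 kcal/mol in electronic energy between the minima at the two ends of the path at B3LYP-D3(BJ)/ma-def2-SVP (with p functions on hydrogen) in a conductor-like polarizable continuum model of water.

Do C8-N6 and N6-Br4 change together or one after the other? Along the path C8-N6 lags behind N6-Br4. Where on the stretch is each of the three bonds half changed? N6-Br4 is half changed at 30% of the stretch of the path in which the bonds change, C8-C2 is half changed at 46% of that stretch and C8-N6 is half changed at 51% of that stretch.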